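Exam question: what is the barrier of the step `C[c:2]1[n:7][n:5](-c2cccnc2)[c:1](=O)[o:3]1>>C[C:2]#[N+:7][N-:5]c1cccnc1.O=[C:1]=[O:3]`, and what does that number mean?

In the reactant, C2 carries the methyl group, N5 carries the pyridyl ring and C1 carries the carbonyl oxygen. The reactant holds a five-membered ring. As drawn, from left to right, this step is a loss of carbon dioxide from a 1,3,4-oxadiazol-2(3H)-one to a nitrile imine. The bonds C2-O3 and N5-C1 break, and C1 and O3 leave with the carbonyl oxygen as carbon dioxide. The drawn product has a triple bond between C2 and N7, a positive charge on N7 and a negative charge on N5.

The forecaster reasoned that opening this ring would be costly, since two bonds would have to stretch while the electrons reorganize. The forecaster expected carbon dioxide to be a very good leaving fragment, which should offset part of that cost. The methyl group on C2 should offer some stabilisation and the pyridyl ring on N5 should spread the negative charge, lowering the barrier somewhat. For the reaction energy, the forecaster expected a net cost in electronic energy. It reasoned that carbon dioxide would bring a large stabilisation, but that the high-energy nitrile imine and the lost ring would outweigh it. The pyridyl conjugation should keep that cost from being greater.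

Now the convention: barriers are counted from the reactant at its lowest located minimum; unless something else is named they are given in electronic energy, in the gas phase, at ωB97M-V/def2-TZVP//B3LYP-D3(BJ)/def2-SVP. The calculation finds a barrier in electronic energy above the reactant at its lowest located minimum at ωB97M-V/def2-TZVP//B3LYP-D3(BJ)/def2-SVP in the gas phase that comes to 58.9 kcal/mol. The blind forecast of 39.0 kcal/mol for the barrier in electronic energy above the reactant at its lowest located minimum at ωB97M-V/def2-TZVP//B3LYP-D3(BJ)/def2-SVP in the gas phase was 19.9 kcal/mol too low.

Zero-point energy comes in next, with a barrier in electronic energy with zero-point energy above the reactant at its lowest located minimum at ωB97M-V/def2-TZVP//B3LYP-D3(BJ)/def2-SVP in the gas phase that comes to 55.3 kcal/mol. The enthalpy of activation is the enthalpy of the saddle point minus that of the reactant: the electronic difference plus zero-point energy and the thermal energy of vibration, rotation and translation. For enthalpy, the saddle point stands at a barrier in enthalpy above the reactant at its lowest located minimum at ωB97M-V/def2-TZVP//B3LYP-D3(BJ)/def2-SVP in the gas phase that comes to 56.2 kcal/mol. Free energy brings a barrier in free energy (harmonic, 1 atm) above the reactant at its lowest located minimum at ωB97M-V/def2-TZVP//B3LYP-D3(BJ)/def2-SVP in the gas phase that comes to 53.1 kcal/mol. Treating the low modes leads to a barrier in free energy (low modes after Grimme, 1 atm) above the reactant at its lowest located minimum at ωB97M-V/def2-TZVP//B3LYP-D3(BJ)/def2-SVP in the gas phase that comes to 53.9 kcal/mol. At the other standard state come a barrier in free energy (harmonic, 1 M) above the reactant at its lowest located minimum at ωB97M-V/def2-TZVP//B3LYP-D3(BJ)/def2-SVP in the gas phase that comes to 53.1 kcal/mol and a barrier in free energy (low modes after Grimme, 1 M) above the reactant at its lowest located minimum at ωB97M-V/def2-TZVP//B3LYP-D3(BJ)/def2-SVP in the gas phase that comes to 53.9 kcal/mol.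

From where is the count made? A second zero is the minimum at the reactant end of the path, and from it the count yields a barrier in electronic energy above the minimum at the reactant end of the path at ωB97M-V/def2-TZVP//B3LYP-D3(BJ)/def2-SVP in the gas phase that comes to 58.9 kcal/mol.

Where does the step lead? The path ends with a reaction energy of 43.5 kcal/mol in electronic energy between the minima at the two ends of the path at ωB97M-V/def2-TZVP//B3LYP-D3(BJ)/def2-SVP in the gas phase. The same path carries a reaction energy of 37.4 kcal/mol in electronic energy between the minima at the two ends of the path at B3LYP-D3(BJ)/def2-SVP in the gas phase. A last count gives a reaction energy of 48.4 kcal/mol in electronic energy between the separate, relaxed molecules of the two sides at ωB97M-V/def2-TZVP//B3LYP-D3(BJ)/def2-SVP in the gas phase. The blind forecast of 18.0 kcal/mol for the reaction energy in electronic energy between the separate, relaxed molecules of the two sides at ωB97M-V/def2-TZVP//B3LYP-D3(BJ)/def2-SVP in the gas phase was 30.4 kcal/mol too low.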